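Start with what sits on the reacting atoms. The nitrone `C/[CH:9]=[N+:4](/C)[O-:1]` has a methyl group and a hydrogen on C9 and a methyl group on N4, which bears the formal plus charge, and O1 bears the formal minus charge. The alkene `CCC[C:8](C)=[CH2:5]` has a bare methylene end at C5, while C8 bears a methyl group and a propyl group. One alkene end has no alkyl group and the other has two.

Two bonds form on every path, and a five-membered ring closes from C9, N4 and O1 on one side and C5 and C8 on the other. The fork lies in how the ends pair up. C9-C8 and O1-C5 form in `C/[CH:9]=[N+:4](/C)[O-:1].CCC[C:8](C)=[CH2:5]>>CCC[C@@:8]1(C)[C@H:9](C)[N:4](C)[O:1][CH2:5]1`, which puts the substituted carbon at carbon. C9-C5 and O1-C8 form in `C/[CH:9]=[N+:4](/C)[O-:1].CCC[C:8](C)=[CH2:5]>>CCC[C@@:8]1(C)[O:1][N:4](C)[C@H:9](C)[CH2:5]1`, which puts the substituted carbon at oxygen. In the same step C9-N4 and C8-C5 each drop to a single bond. Each pairing comes as an exo and an endo path, with methyl as the reference group on the alkene. That makes four paths and four products: `CCC[C@]1(C)CON(C)[C@H]1C` from the exo substituted carbon at carbon path, `CCC[C@]1(C)C[C@@H](C)N(C)O1` from the exo substituted carbon at oxygen path, `CCC[C@@]1(C)C[C@@H](C)N(C)O1` from the endo substituted carbon at oxygen path and `CCC[C@@]1(C)CON(C)[C@H]1C` from the endo substituted carbon at carbon path.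

The forecaster reasoned that joining the substituted C9 to the doubly substituted C8 would be costly. It reasoned that sending O1 to C8 and C9 to C5 would relieve this. The forecaster expected that both paths with the substituted carbon at oxygen would lie well below both paths with it at carbon in barrier. It judged that the exo path would have the edge over its endo twin in each pairing.

Unless something else is named, an energy here is an electronic energy at ωB97M-V/def2-TZVP on geometries from B3LYP-D3(BJ)/def2-SVP in the gas phase and a barrier is counted from the separated molecules. The blind forecast that the barriers would rise in the order the exo substituted carbon at oxygen path, the endo substituted carbon at oxygen path, the exo substituted carbon at carbon path and the endo substituted carbon at carbon path holds as far as the calculation tells them apart: in rising order of the barrier in electronic energy above the separated molecules at ωB97M-V/def2-TZVP//B3LYP-D3(BJ)/def2-SVP in the gas phase: the exo substituted carbon at oxygen path, 15.9 kcal/mol, and the endo substituted carbon at oxygen path, 16.0 kcal/mol, about the same; the exo substituted carbon at carbon path, 22.1 kcal/mol, and the endo substituted carbon at carbon path, 22.2 kcal/mol, about the same.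

What do the saddle points look like? In the pairing with the substituted carbon at carbon, the optimised structure has lengths of 2.20 Å for C9-C8 and 2.07 Å for O1-C5 at the transition state of the exo substituted carbon at carbon path. Its endo twin comes out with lengths of 2.20 Å for C9-C8 and 2.07 Å for O1-C5 at the transition state of the endo substituted carbon at carbon path. The other pairing has lengths of 2.17 Å for C9-C5 and 2.18 Å for O1-C8 at the transition state of the exo substituted carbon at oxygen path, and its endo twin has lengths of 2.18 Å for C9-C5 and 2.18 Å for O1-C8 at the transition state of the endo substituted carbon at oxygen path.

Bond orders are Wiberg bond orders in the IAO basis, at B3LYP-D3(BJ)/def2-SVP. How far have the new bonds come at these points? In the pairing with the substituted carbon at carbon, the two forming bonds have made 41% of their change in bond order on average at the transition state of the exo substituted carbon at carbon path, and the two forming bonds have made 41% of their change in bond order on average at the transition state of the endo substituted carbon at carbon path. At the transition state of the exo substituted carbon at carbon path, C9-C8 and O1-C5 are about equally far along. In the other pairing, the two forming bonds have made 37% of their change in bond order on average at the transition state of the exo substituted carbon at oxygen path, and the two forming bonds have made 37% of their change in bond order on average at the transition state of the endo substituted carbon at oxygen path.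

Back to the barriers, taking the pairing with the substituted carbon at oxygen: the barrier in electronic energy above the separated molecules at ωB97M-V/def2-TZVP//B3LYP-D3(BJ)/def2-SVP in the gas phase of the endo substituted carbon at oxygen path and that of the exo substituted carbon at oxygen path lie 0.1 kcal/mol apart, which counts as about the same. Here the exo substituted carbon at oxygen path and the endo substituted carbon at oxygen path lie too close to name a winner. Across the two pairings, the barrier in electronic energy above the separated molecules at ωB97M-V/def2-TZVP//B3LYP-D3(BJ)/def2-SVP in the gas phase of the exo substituted carbon at carbon path lies 6.2 kcal/mol above that of the exo substituted carbon at oxygen path. For the remaining path, the barrier in electronic energy above the separated molecules at ωB97M-V/def2-TZVP//B3LYP-D3(BJ)/def2-SVP in the gas phase of the endo substituted carbon at carbon path lies 6.3 kcal/mol above that of the exo substituted carbon at oxygen path. The set of four has a range of 6.3 kcal/mol between the lowest and the highest value of the barrier in electronic energy above the separated molecules at ωB97M-V/def2-TZVP//B3LYP-D3(BJ)/def2-SVP in the gas phase in the series.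

How do the saddle points compare? One question is how evenly the two new bonds grow. On that score, in rising order of the synchronicity at the transition state: the endo substituted carbon at oxygen path, 0.90, and the exo substituted carbon at oxygen path, 0.90, about the same; the endo substituted carbon at carbon path, 0.98, and the exo substituted carbon at carbon path, 0.99, about the same. Another question is where each saddle point stands along its path. In the pairing with the substituted carbon at oxygen, the transition state of the exo substituted carbon at oxygen path is early, and the transition state of the endo substituted carbon at oxygen path is early. In the remaining pairing, the transition state of the exo substituted carbon at carbon path is central, and the transition state of the endo substituted carbon at carbon path is central.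

Each path ends at its own five-membered ring; for these products, in rising order of the reaction energy in electronic energy between the separate, relaxed molecules of the two sides at ωB97M-V/def2-TZVP//B3LYP-D3(BJ)/def2-SVP in the gas phase: the endo substituted carbon at oxygen path, -35.2 kcal/mol; the exo substituted carbon at oxygen path, -32.1 kcal/mol; the exo substituted carbon at carbon path, -28.3 kcal/mol, and the endo substituted carbon at carbon path, -27.7 kcal/mol, about the same. Does the reaction energy go along with the barrier here?

Among the four paths, in every pair that differs in both, the lower barrier in electronic energy above the separated molecules at ωB97M-V/def2-TZVP//B3LYP-D3(BJ)/def2-SVP in the gas phase goes with the lower reaction energy between the separate, relaxed molecules of the two sides.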